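What has to be made and broken in `c1coc(-[c:8]2nc[cH:3][n:2][n:5]2)c1.Fc1cccc([C:7]#[CH:9])c1>>Fc1cccc(-[c:7]2[c:8](-c3ccco3)nc[cH:3][cH:9]2)c1.[N:2]#[N:5]`? Two bonds form, C8-C7 and C3-C9, and two bonds break, C8-N5 and N2-C3. The six-membered ring of `c1coc(-[c:8]2nc[cH:3][n:2][n:5]2)c1` holds three nitrogen atoms, and N2 and N5 leave it as `N#N`. C7 and C9, the two carbons of the alkyne in `[CH:9]#[C:7]c1cccc(F)c1`, take their place, and the new six-membered ring of `Fc1cccc(-[c:7]2[cH:9][cH:3]cn[c:8]2-c2ccco2)c1` holds one nitrogen atom. The furan ring stays on C8, and the fluorophenyl group stays on C7. As drawn, from left to right, this step is a Diels-Alder reaction of a triazine or pyridazine with an alkyne in which dinitrogen leaves in the same kinetic step. From the saddle point the path followed at this level leads down to the aromatic ring and dinitrogen and passes the bicyclic adduct's geometry without stopping at a minimum.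

Three things have to be known next. How high is the saddle point of this step? In which kind of energy is that height given? And from which starting point is it counted? To fix terms, energies are given in electronic energy at ωB97M-V/def2-TZVP//B3LYP-D3(BJ)/def2-SVP in the gas phase, unless something else is named, and a barrier is counted from the separated molecules. In those terms the step has a barrier above the separated molecules, in electronic energy at ωB97M-V/def2-TZVP//B3LYP-D3(BJ)/def2-SVP in the gas phase that comes to 23.4 kcal/mol.

Is that bare electronic number the whole answer? Zero-point energy is the first thing to ask about, and it brings a barrier above the separated molecules, in electronic energy with zero-point energy at ωB97M-V/def2-TZVP//B3LYP-D3(BJ)/def2-SVP in the gas phase that comes to 24.0 kcal/mol. Enthalpy comes next, at a barrier above the separated molecules, in enthalpy at ωB97M-V/def2-TZVP//B3LYP-D3(BJ)/def2-SVP in the gas phase that comes to 23.5 kcal/mol. A sceptic still has to ask what the barrier looks like once entropy enters the count. That measure is the gap between a saddle point and the molecules it is counted from, with the heat term and the entropy term both inside it. The free energy of activation of this saddle point is a barrier above the separated molecules, in free energy (harmonic, 1 atm) at ωB97M-V/def2-TZVP//B3LYP-D3(BJ)/def2-SVP in the gas phase that comes to 38.3 kcal/mol. How much hangs on the treatment of the low modes? Here the same saddle point shows a barrier above the separated molecules, in free energy (low modes after Grimme, 1 atm) at ωB97M-V/def2-TZVP//B3LYP-D3(BJ)/def2-SVP in the gas phase that comes to 39.0 kcal/mol. And the standard state? That choice brings a barrier above the separated molecules, in free energy (harmonic, 1 M) at ωB97M-V/def2-TZVP//B3LYP-D3(BJ)/def2-SVP in the gas phase that comes to 36.4 kcal/mol and a barrier above the separated molecules, in free energy (low modes after Grimme, 1 M) at ωB97M-V/def2-TZVP//B3LYP-D3(BJ)/def2-SVP in the gas phase that comes to 37.1 kcal/mol.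

One question is still open: the starting point. All of these numbers start from the separated molecules. The two partners also form a complex at the reactant end of the path, and that minimum is a zero of its own. From it the step has a barrier above the complex of the two partners, in electronic energy at ωB97M-V/def2-TZVP//B3LYP-D3(BJ)/def2-SVP in the gas phase that comes to 30.1 kcal/mol. In free energy the same zero gives a barrier above the complex of the two partners, in free energy (low modes after Grimme, 1 atm) at ωB97M-V/def2-TZVP//B3LYP-D3(BJ)/def2-SVP in the gas phase that comes to 32.4 kcal/mol. How far apart do the two zeros lie? Counted from the complex of the two partners the barrier in electronic energy at B3LYP-D3(BJ)/def2-SVP in the gas phase is 9.1 kcal/mol higher than counted from the separated molecules. One caution: in a basis of this size each partner borrows the other's basis functions once the two are close, which lowers the complex and the transition state by a few kcal/mol against the separated molecules (basis-set superposition).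

Where does the step lead? The path ends with a reaction energy between the minima at the two ends of the path, in electronic energy at B3LYP-D3(BJ)/def2-SVP in the gas phase that comes to -89.8 kcal/mol. The step shows a reaction energy between the minima at the two ends of the path, in electronic energy at ωB97M-V/def2-TZVP//B3LYP-D3(BJ)/def2-SVP in the gas phase that comes to -94.1 kcal/mol.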